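`CC(=O)N(C)c1cccc[c:7]1-[c:9]1[n:3][o:6][c:4](=O)[o:8]1>>CC(=O)N(C)c1cccc[c:7]1[N:3]=[C:9]=[O:8].O=[C:4]=[O:6]`

`O=[c:4]1[o:6][n:3][c:9](-[c:7]2ccccc2Cc2ccccc2)[o:8]1>>O=[C:4]=[O:6].c1ccc(Cc2cccc[c:7]2[N:3]=[C:9]=[O:8])cc1`

Each of the two reactions drawn here, read from left to right, is a loss of carbon dioxide from a dioxazolone to an isocyanate (the Lossen type).

One group separates these two molecules: the acetyl(methyl)amino member carries an acetyl(methyl)amino group on its benzene ring at the position where the benzyl member carries a benzyl group. The rest of the drawing is shared. Each molecule is a benzene ring joined through C7 to C9 of a five-membered ring, and that ring runs C9, N3, O6, C4, O8 and back to C9. C4 also bears a carbonyl oxygen outside the ring.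

The changed group stands on the benzene carbon right beside C7, which makes it a neighbour of a reacting atom and puts it on no reacting atom itself. In the acetyl(methyl)amino member, that benzene carbon holds a nitrogen bearing a methyl and an acetyl. In the benzyl member, it holds a methylene carbon that leads to a second benzene ring.

In both reactions, C7-N3 forms, while C7-C9, N3-O6 and C4-O8 break. C9-O8 rises to a double bond, and so does O6-C4. The five-membered ring is gone in the products. One product is carbon dioxide, made of C4, O6 and the carbonyl oxygen. The other is an isocyanate in which N3 sits on C7 and C9 links N3 to O8, with the changed group still on the neighbouring benzene carbon.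

The two barriers have one kind of zero: the reactant at its lowest located minimum; two barriers that lie 1.0 kcal/mol or less apart count as too close to call; both levels are asked on one set of geometries, optimised at B3LYP-D3(BJ)/def2-SVP; every barrier below is an electronic energy in the gas phase.

The acetyl(methyl)amino member's barrier stands at 40.1 kcal/mol and the benzyl member's at 38.3 kcal/mol at B3LYP-D3(BJ)/def2-SVP; between the two lies a gap of 1.8 kcal/mol, the benzyl member being the lower.

At B3LYP-D3(BJ)/def2-TZVP, the acetyl(methyl)amino member has a barrier of 36.4 kcal/mol and the benzyl member one of 35.0 kcal/mol; between the two lies a gap of 1.4 kcal/mol, the benzyl member being the lower.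

The change from B3LYP-D3(BJ)/def2-SVP to B3LYP-D3(BJ)/def2-TZVP moves the acetyl(methyl)amino member's barrier by -3.7 kcal/mol and the benzyl member's by -3.3 kcal/mol; taken as the benzyl member's barrier less the acetyl(methyl)amino member's, the gap is -1.8 kcal/mol at B3LYP-D3(BJ)/def2-SVP and -1.4 kcal/mol at B3LYP-D3(BJ)/def2-TZVP, a move of 0.4 kcal/mol.

With 269 pairs of 190 reactions of this class counted, barriers move by 4.1 kcal/mol in the median, gaps by 0.1 kcal/mol, each taken without its sign; in eight of ten pairs the gap moves by 0.3 kcal/mol at most; of the 63 pairs whose gap is called at B3LYP-D3(BJ)/def2-SVP, the order is kept at B3LYP-D3(BJ)/def2-TZVP by 49, turned round by none and too close to call for 14; this pair is among those counted.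

For a further pair of this class, the gap at B3LYP-D3(BJ)/def2-SVP stands for the gap at B3LYP-D3(BJ)/def2-TZVP, give or take 0.3 kcal/mol in eight cases of ten; against a gap's 0.1 kcal/mol, a barrier's own median move is 4.1 kcal/mol: twice as much or more; none of these numbers says how accurate either level is.

With 0.4 kcal/mol, the move of this pair's gap lies beyond the 0.3 kcal/mol that eight of ten keep; the order of the two holds, with the benzyl member the lower at B3LYP-D3(BJ)/def2-SVP as at B3LYP-D3(BJ)/def2-TZVP.

How often such an estimate holds was counted on some computed cases of the class; for further cases it may hold less often.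

Outside that comparison, on the same geometries, the more reliable ωB97M-V/def2-TZVP gives barriers of 44.5 kcal/mol for the acetyl(methyl)amino member and 42.7 kcal/mol for the benzyl member.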